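`C[N:8]=[N+:4]=[N-:3].CC(=O)OCC[C:7]#[CH:6]>>CC(=O)OCC[c:7]1[n:8](C)[n:4][n:3][cH:6]1`

`CC[N:8]=[N+:4]=[N-:3].CC(=O)OCC[C:7]#[CH:6]>>CC[n:8]1[n:4][n:3][cH:6][c:7]1CCOC(C)=O`

Each of the two reactions drawn here, read from left to right, is a 1,3-dipolar cycloaddition of an azide to an alkyne.

Both the methyl member and the ethyl member start from the same alkyne, a terminal one. C6 carries a hydrogen, and C7 carries a chain of two methylene units ending in the oxygen of an acetate ester. That ester takes no part in the bond changes as drawn. The azide partner has the same working end in both: a line of three nitrogens, N8, N4 and N3, with a formal plus charge on N4 and a formal minus charge on N3. Two bonds form, N8-C7 and N3-C6, and these tie the two molecules into one. Nothing leaves, and no bond is drawn as breaking: the link between C7 and C6 stays, now as a ring bond in place of a triple bond, and N8-N4 and N4-N3 stay as ring bonds too. The one thing changed is the group on N8, methyl in the methyl member and ethyl in the ethyl member. It sits directly on N8, an atom that takes on a new bond. Each product is a triazole, a ring of five atoms running C7, N8, N4, N3, C6. The alkyl group stands on N8, the ester chain on the neighbouring C7, and a hydrogen on C6.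

A barrier means, for both members, the height above the separated molecules; both levels use one set of geometries, optimised at B3LYP-D3(BJ)/def2-SVP; no lower barrier is named where the two lie within 1.0 kcal/mol; the barriers are given in electronic energy, in the gas phase.

For the methyl member the barrier at B3LYP-D3(BJ)/def2-SVP is 10.8 kcal/mol, for the ethyl member it is 12.0 kcal/mol: the two lie 1.2 kcal/mol apart, and the methyl member has the lower barrier.

At B3LYP-D3(BJ)/def2-TZVP one finds a barrier of 15.7 kcal/mol for the methyl member and of 17.1 kcal/mol for the ethyl member; between the two lies a gap of 1.4 kcal/mol, the methyl member being the lower.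

With the change of level the methyl member's barrier moves by +4.9 kcal/mol and the ethyl member's by +5.1 kcal/mol; with its sign, as the ethyl member's barrier less the methyl member's, the gap reads +1.2 kcal/mol and then +1.4 kcal/mol: a move of 0.2 kcal/mol.

Across 420 counted pairs of 327 reactions in this class, by size, the median move is 3.9 kcal/mol for a barrier and 0.3 kcal/mol for a gap, and eight gaps of ten move by 0.7 kcal/mol or less; counted over the 226 pairs whose gap is called at B3LYP-D3(BJ)/def2-SVP: the same order at B3LYP-D3(BJ)/def2-TZVP in 183, the other order in 1, too close to call in 42; this pair is among those counted.

For a further pair of this class, the estimate of the gap at B3LYP-D3(BJ)/def2-TZVP is the gap at B3LYP-D3(BJ)/def2-SVP, to within 0.7 kcal/mol in eight cases of ten; the barriers themselves move at least twice as far: 3.9 kcal/mol in the median against 0.3 kcal/mol; the 0.7 kcal/mol comes from the spread of the gaps' moves and says nothing of the error of either level.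

This pair's own move of the gap, 0.2 kcal/mol, lies within the 0.7 kcal/mol that covers eight cases of ten; the methyl member has the lower barrier at B3LYP-D3(BJ)/def2-SVP and at B3LYP-D3(BJ)/def2-TZVP alike: the order holds.

How often such an estimate holds was counted on some computed cases of the class; for further cases it may hold less often.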